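Every bond survives the step, and each molecule finishes as the same drawing with which it began. Each shows a biaryl-type turn through the plane. Each axis is a single bond linking aromatic ring systems, and the rings on either side keep their own bonding throughout the turn. The energies and geometries stem from a neural network potential named OrbMol v2. In `[cH:4]1ccc[c:7]([O:2]C)[c:6]1-[c:3]1[n:1]nc(c2cccc[c:5]21)Nc1ccc(cc1)C`, molecule A, a methoxyphenyl ring hangs on the diazine ring of a phthalazine core, and the opposite carbon of that diazine ring carries a tolylamino group. Around C6-C3 of molecule A, C4 bears a hydrogen, C7 bears a methoxy group, N1 is bare and C5 belongs to a fused ring. Going through the plane brings C7 of molecule A past N1 and C4 past C5. In `c12sc3c(n[n:8]4[c:10]([n:13]nc4c3c1cccc2Br)-[c:11]1[cH:14]ccc[c:9]1[O:12]C)N1CCCCC1`, molecule B, a methoxyphenyl ring hangs on a triazole ring, and that triazole is fused to a diazine ring within a polycyclic core. The core also contains a thiophene ring and a benzo ring with a bromine atom, and a piperidine ring stands on it through its nitrogen. Around C11-C10 of molecule B, C14 bears a hydrogen, C9 bears a methoxy group, N13 is bare and N8 belongs to a fused ring. In the flat form of molecule B C9 lines up with N13, and C14 with N8. In `c1cc2c(c([c:20]([c:16](-[c:19]3[c:18]4c(cccc4)cc[cH:21]3)[o:22]2)[O:15]C)=O)cc1`, molecule C, a naphthyl group hangs on the pyranone ring of a chromone, whose carbonyl group stands at the ring position beyond C20. Next to the axis of molecule C, C18 belongs to a fused ring, C21 bears a hydrogen, C20 bears a methoxy group and O22 is bare. At the top C20 of molecule C faces C21 and O22 faces C18. The turning unit in molecules A and B is a phenyl ring, and in molecule C it is the bicyclic naphthyl unit. With a shared motion and different neighbours at each axis, how do the barriers rank? Gas-phase electronic energy is meant, counted from the starting form. The paths run over a saddle point 19.3 kcal/mol above the start for molecule A and a saddle point 3.0 kcal/mol above the start for molecule B. The remaining path crosses a barrier of 8.7 kcal/mol for molecule C. One starting conformer of each molecule was followed. At the outset the twist about C6-C3 of molecule A is about 60°, at the top 13°, at the finish about 60°. On the edge where C7 of molecule A faces N1, the closest contact at the top is O2···N1 at 2.51 Å. The twist of one ring against the other of molecule B is about 55° at the outset, 0° at the top and about 55° at the finish. At the top, where C9 of molecule B meets N13, O12···N13 is down to 2.63 Å. The twist of one ring against the other of molecule C goes from about 60° at the outset to 1° at the top and to about 60° at the finish. At the top, where C20 of molecule C meets C21, O15···H21 is down to 1.97 Å. Each contact joins atoms on opposite sides of the turning bond. The potential imitates ωB97M-V in def2-TZVPD. The end of molecule A lies at 0.0 kcal/mol against the start, which counts as level. One saddle point was found for each molecule, and others may exist. The end of molecule B lies at 0.0 kcal/mol against the start, which counts as level. Ranked by rising barrier: molecule B, molecule C, molecule A. End minus start of molecule C comes to 0.5 kcal/mol, and the two count as level. The molecules differ in more than the groups next to the axis.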